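"My notes give several numbers for the barrier of one and the same saddle point, so which one is the barrier?"

Let us begin with the molecules themselves and come to the numbers once the step is clear. The two partners are drawn as `O=C(C(F)(F)F)/[CH:5]=[S+:6]/[O-:1]` and `c1cc(C[C:3]#[CH:9])co1`. In the first, C5 carries one hydrogen and a carbonyl group, and that carbonyl group bears a trifluoromethyl group. C5 is double-bonded to S6, and S6 is joined to O1. S6 has the formal plus charge and O1 the formal minus charge. In the second, C3 and C9 share the triple bond. C9 carries a hydrogen, and C3 carries a methylene group that links it to a furan ring.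

The product is drawn as `O=C(C(F)(F)F)[C@H:5]1[S:6][O:1][CH:9]=[C:3]1Cc1ccoc1`. C5-C3 and O1-C9 are the new bonds, and they close a ring of five atoms: C5, S6, O1, C9 and C3. C5-S6 drops to a single bond, and C3-C9 drops to a double bond.

The step drawn here, read from left to right, is a 1,3-dipolar cycloaddition of a sulfine (a thiocarbonyl oxide) to an alkyne. This sulfine has two forms, and this step starts from the one with the larger group on carbon across from the oxygen; its barrier and reaction energy count from that form alone.

Now your question splits into parts. How high does the saddle point lie? What becomes of that height as we pass from one kind of energy to the next? And what happens on the same geometries at other levels?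

From here on, unless something else is named, barriers are counted from the separated molecules and given in electronic energy, in the gas phase, at ωB97M-V/def2-TZVP//B3LYP-D3(BJ)/def2-SVP. For the bare electronic energy, the calculation gives a barrier of 20.0 kcal/mol at ωB97M-V/def2-TZVP//B3LYP-D3(BJ)/def2-SVP in the gas phase, in electronic energy, above the separated molecules.

Include the zero-point energy and the step has a barrier of 21.4 kcal/mol at ωB97M-V/def2-TZVP//B3LYP-D3(BJ)/def2-SVP in the gas phase, in electronic energy with zero-point energy, above the separated molecules. Enthalpy is the next kind, with a barrier of 20.7 kcal/mol at ωB97M-V/def2-TZVP//B3LYP-D3(BJ)/def2-SVP in the gas phase, in enthalpy, above the separated molecules. Free energy then brings a barrier of 36.7 kcal/mol at ωB97M-V/def2-TZVP//B3LYP-D3(BJ)/def2-SVP in the gas phase, in free energy (harmonic, 1 atm), above the separated molecules.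

The vibrations can also be treated differently. The treatment of low modes after Grimme gives each vibration an entropy between that of a harmonic oscillator and that of a free rotor, the closer to the rotor the softer the vibration, while zero-point energy and enthalpy stay harmonic. This treatment yields a barrier of 36.7 kcal/mol at ωB97M-V/def2-TZVP//B3LYP-D3(BJ)/def2-SVP in the gas phase, in free energy (low modes after Grimme, 1 atm), above the separated molecules.

The standard state is the remaining choice. Changing it in the harmonic treatment gives a barrier of 34.8 kcal/mol at ωB97M-V/def2-TZVP//B3LYP-D3(BJ)/def2-SVP in the gas phase, in free energy (harmonic, 1 M), above the separated molecules. Changing it in the low-mode treatment gives a barrier of 34.8 kcal/mol at ωB97M-V/def2-TZVP//B3LYP-D3(BJ)/def2-SVP in the gas phase, in free energy (low modes after Grimme, 1 M), above the separated molecules.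

Next, keep the structures and change the method. The barrier in electronic energy above the separated molecules in the gas phase, always with the saddle point and the minima on both sides as optimised at B3LYP-D3(BJ)/def2-SVP, comes to 7.3 kcal/mol at B3LYP-D3(BJ)/def2-SVP, 17.0 kcal/mol at B3LYP-D3(BJ)/def2-TZVP, 13.0 kcal/mol at M06-2X/6-311+G(d,p), 11.0 kcal/mol at M06-2X/6-31G(d) and 20.0 kcal/mol at ωB97M-V/def2-TZVP. Set against the level of the geometries themselves, going from B3LYP-D3(BJ)/def2-SVP to B3LYP-D3(BJ)/def2-TZVP//B3LYP-D3(BJ)/def2-SVP, in electronic energy in the gas phase, raises the barrier, counted from the separated molecules, by 9.7 kcal/mol. Likewise, going from B3LYP-D3(BJ)/def2-SVP to M06-2X/6-311+G(d,p)//B3LYP-D3(BJ)/def2-SVP, in electronic energy in the gas phase, raises the barrier, counted from the separated molecules, by 5.7 kcal/mol. The remaining comparison is this one: going from B3LYP-D3(BJ)/def2-SVP to M06-2X/6-31G(d)//B3LYP-D3(BJ)/def2-SVP, in electronic energy in the gas phase, raises the barrier, counted from the separated molecules, by 3.7 kcal/mol.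

Last comes the place where the step leads. The step has a reaction energy of -46.3 kcal/mol at ωB97M-V/def2-TZVP//B3LYP-D3(BJ)/def2-SVP in the gas phase, in electronic energy, between the minima at the two ends of the path. The same step has a reaction energy of -54.2 kcal/mol at B3LYP-D3(BJ)/def2-SVP in the gas phase, in electronic energy, between the minima at the two ends of the path.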